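`COC(=O)[C:5]#[N+:9][N-:7]C.C/[CH:2]=[CH:1]\OC(F)(F)F`

How do the bonds change when these two molecules react, and where on that path does the barrier stand?

Begin with the ring of atoms in which the bonds change: there are five of them, C5, N9 and N7 from one partner, C2 and C1 from the other. The step as drawn is `COC(=O)[C:5]#[N+:9][N-:7]C.C/[CH:2]=[CH:1]\OC(F)(F)F>>COC(=O)[C:5]1=[N:9][N:7](C)[C@H:1](OC(F)(F)F)[C@@H:2]1C`. The step drawn here, read from left to right, is a 1,3-dipolar cycloaddition of a nitrile imine to an alkene.

Take the partners one at a time. In `COC(=O)[C:5]#[N+:9][N-:7]C`, C5 carries the ester group and is joined to N9 by a triple bond; N9 bears the formal plus charge, and its neighbour N7 bears the formal minus charge and a methyl group. In `C/[CH:2]=[CH:1]\OC(F)(F)F`, C2 and C1 share a double bond; C2 carries a methyl group, and C1 carries an oxygen that holds the trifluoromethyl group.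

Now read the right-hand side, `COC(=O)[C:5]1=[N:9][N:7](C)[C@H:1](OC(F)(F)F)[C@@H:2]1C`. Two bonds form: C5-C2 and N7-C1. So the carbon with the ester group ends up joined to the carbon with the methyl group, and the nitrogen with the methyl group ends up joined to the carbon with the oxygen. The C2-C1 double bond drops to a single bond. C5-N9 is drawn triple on the left and double on the right. The formal charges are gone from the drawing, and the product holds a five-membered ring.

Some things remain open, and the drawing leaves them to the calculation. Let us fix the terms. For all that comes, unless the sentence names something else, read every energy as electronic energy at B3LYP-D3(BJ)/def2-SVP in the gas phase and every barrier as measured from the complex of the two partners. Throughout, the bond orders are of Wiberg's kind, in the IAO basis and the charges are IAO charges.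

Where does the transition state lie on the way? The transition state comes at 24% of the stretch of the path in which the bonds change. Look at C5-C2 and N7-C1 there: once 24% of the stretch of the path in which the bonds change lies behind, the electronic energy at B3LYP-D3(BJ)/def2-SVP in the gas phase has come to 8.9 kcal/mol above the complex of the two partners; C5-C2 measures 2.21 Å (bond order 0.28), N7-C1 measures 2.59 Å (0.16). The climb to the transition state comes out as a barrier of 8.9 kcal/mol in electronic energy above the complex of the two partners at B3LYP-D3(BJ)/def2-SVP in the gas phase. Beside it the calculation places a barrier of 12.5 kcal/mol in electronic energy above the complex of the two partners at ωB97M-V/def2-TZVP//B3LYP-D3(BJ)/def2-SVP in the gas phase.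

How far have the bond changes come at the transition state? Judged by how far the bond changes have come at the transition state, 22% on average (under 40% early, over 60% late), the transition state is early; the per cent of the stretch says where it lies on the way, which is another measure.

And do the two new bonds change together or one after the other? Along the path N7-C1 lags behind C5-C2. In numbers, C5-C2 has made half of its change by 36% of the stretch of the path in which the bonds change, and N7-C1 has made half of its change by 58% of that stretch. Along the path the bonds change in one stage.

Then turn to C5-C2 and N7-C1 once more: once 99% of the stretch of the path in which the bonds change lies behind, the electronic energy at B3LYP-D3(BJ)/def2-SVP in the gas phase has come to 41.7 kcal/mol below the complex of the two partners; C5-C2 measures 1.52 Å (bond order 0.98), N7-C1 measures 1.60 Å (0.91). At 99% of that stretch the path is not yet at its end: the energy there lies 20.9 kcal/mol above the minimum at the product end of the path. The step carries a -62.6 kcal/mol reaction energy in electronic energy between the minima at the two ends of the path at B3LYP-D3(BJ)/def2-SVP in the gas phase.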